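Bonds to change in `C[C@:7]1(F)[CH:6]=[CH:1][O:9]1>>C/[C:7](F)=[CH:6]/[CH:1]=[O:9]`: O9-C7 breaks, O9-C1 rises to a double bond, C6-C7 rises to a double bond, and C1-C6 drops to a single bond. That makes one bond lost outright and three that shift their order, and no new bond forms between atoms that were apart. The reactant is a four-membered ring, and the product is an open chain. C7 carries the methyl group and the fluorine on both sides of the arrow. As drawn, from left to right, this step is a four-electron ring opening of a 2H-oxete.

Note to self: a saddle point has one geometry, yet people quote several numbers as its barrier. So for this step, how high is the saddle point, in which kind of energy, and counted from where? What happens to the number as each term goes on top of the bare electronic energy?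

Convention for these notes: what follows is electronic energy at ωB97M-V/def2-TZVP on geometries from B3LYP-D3(BJ)/def2-SVP in the gas phase wherever nothing else is named, with each barrier counted from the reactant at its lowest located minimum. On that footing, the calculation gives a barrier of 29.1 kcal/mol in electronic energy above the reactant at its lowest located minimum at ωB97M-V/def2-TZVP//B3LYP-D3(BJ)/def2-SVP in the gas phase.

Now the ladder of energies, one rung at a time. With zero-point energy included, the computed step has a barrier of 27.3 kcal/mol in electronic energy with zero-point energy above the reactant at its lowest located minimum at ωB97M-V/def2-TZVP//B3LYP-D3(BJ)/def2-SVP in the gas phase. Written as a shift, going from electronic energy to electronic energy with zero-point energy at B3LYP-D3(BJ)/def2-SVP in the gas phase lowers the barrier, counted from the reactant at its lowest located minimum, by 1.9 kcal/mol.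

The enthalpy of activation is the heat content of the saddle point minus that of the reactant, both taken at the same temperature and pressure. Enthalpy then comes in with a barrier of 27.5 kcal/mol in enthalpy above the reactant at its lowest located minimum at ωB97M-V/def2-TZVP//B3LYP-D3(BJ)/def2-SVP in the gas phase. Written as a shift again, going from electronic energy to enthalpy at B3LYP-D3(BJ)/def2-SVP in the gas phase lowers the barrier, counted from the reactant at its lowest located minimum, by 1.7 kcal/mol.

The next rung is free energy, where the calculation arrives at a barrier of 26.8 kcal/mol in free energy (harmonic, 1 atm) above the reactant at its lowest located minimum at ωB97M-V/def2-TZVP//B3LYP-D3(BJ)/def2-SVP in the gas phase. In shift form, going from electronic energy to free energy (harmonic, 1 atm) at B3LYP-D3(BJ)/def2-SVP in the gas phase lowers the barrier, counted from the reactant at its lowest located minimum, by 2.4 kcal/mol. With the low modes after Grimme, the saddle point stands at a barrier of 26.8 kcal/mol in free energy (low modes after Grimme, 1 atm) above the reactant at its lowest located minimum at ωB97M-V/def2-TZVP//B3LYP-D3(BJ)/def2-SVP in the gas phase. In shift form once more, going from electronic energy to free energy (low modes after Grimme, 1 atm) at B3LYP-D3(BJ)/def2-SVP in the gas phase lowers the barrier, counted from the reactant at its lowest located minimum, by 2.3 kcal/mol.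

The final rung is the standard state. Harmonic free energy on that other standard state comes to a barrier of 26.8 kcal/mol in free energy (harmonic, 1 M) above the reactant at its lowest located minimum at ωB97M-V/def2-TZVP//B3LYP-D3(BJ)/def2-SVP in the gas phase. The Grimme version on the same standard state comes to a barrier of 26.8 kcal/mol in free energy (low modes after Grimme, 1 M) above the reactant at its lowest located minimum at ωB97M-V/def2-TZVP//B3LYP-D3(BJ)/def2-SVP in the gas phase.

From where is the count made? Only one molecule reacts here. The other starting point is the minimum at the reactant end of the path, and from it the calculation gives a barrier of 29.1 kcal/mol in electronic energy above the minimum at the reactant end of the path at ωB97M-V/def2-TZVP//B3LYP-D3(BJ)/def2-SVP in the gas phase.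

Where does the path end, relative to the reactant? The step shows a -19.0 kcal/mol reaction energy in electronic energy between the minima at the two ends of the path at ωB97M-V/def2-TZVP//B3LYP-D3(BJ)/def2-SVP in the gas phase. The same path carries a -24.5 kcal/mol reaction energy in electronic energy between the minima at the two ends of the path at B3LYP-D3(BJ)/def2-SVP in the gas phase.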